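Which groups sit on the reacting atoms of `CC(=O)O[C:6]1=[CH:8][C@H:5](C)[S:7](=O)(=O)[CH2:9]1>>CC(=O)O[C:6](/[CH:8]=[CH:5]\C)=[CH2:9].O=[S:7]=O`? C6 bears an acetoxy group, attached through the ester oxygen, and C8, its partner in the ring double bond, bears one hydrogen. C5 bears a methyl group and one hydrogen and is the stereocentre of the reactant. C9 is a methylene group. S7 bears two oxygens, each drawn with a double bond, and stands between C5 and C9.

What do these atoms make up? The reactant is a five-membered ring of four carbons and one sulfur. Going round it, S7 is joined to C5, C5 to C8, C8 to C6, C6 to C9, and C9 back to S7. The acetoxy group and the methyl group stand outside the ring, and the acetate ester keeps all its bonds through the step.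

What has to change for S7 to leave? Two bonds break: C5-S7 breaks and C9-S7 breaks. S7 departs with both its oxygens as sulfur dioxide, and one molecule becomes two. Among the carbons, C5-C8 rises to a double bond, C6-C9 rises to a double bond, and C8-C6 drops to a single bond.

What remains of the ring? An open chain of five carbons remains: C9, C6, C8, C5 and the methyl carbon. It is a diene, with C9 as its methylene end, the acetoxy group still on C6 and the methyl group still on C5. As drawn, the methyl group and C6 stand cis across the C5-C8 double bond. C5, now a doubly bonded carbon, has ceased to be a stereocentre.

How high is the pass from the ring to the diene and sulfur dioxide?

Each number in a solvent rests on single points at the gas-phase geometries, in electronic energy at B3LYP-D3(BJ)/def2-SVP, and is set against the gas phase; the barrier is counted from the minimum at the reactant end of the path; up to 0.5 kcal/mol counts as about the same. For this extrusion of S7 the calculation finds a barrier of 22.8 kcal/mol in the gas phase.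

The conductor-like model raises the barrier by 0.6 kcal/mol in acetonitrile and raises it by 0.4 kcal/mol in toluene: the second counts as about the same as in the gas phase. SMD raises the barrier by 0.4 kcal/mol in acetonitrile and raises it by 0.2 kcal/mol in toluene: both count as about the same as in the gas phase. Which of the two continuum models is used, the conductor-like one or SMD, moves the barrier by no more than 0.5 kcal/mol for either solvent.

Where in the ring does the change take place?

The charges are IAO charges. The labelled atoms are the five ring atoms C5, C6, C8, C9 and S7: at them C5-S7 and C9-S7 break, C5-C8 and C6-C9 rise to double bonds, and C8-C6 drops to a single bond. At the transition state the labelled atoms bear 0.65 e less charge, signs aside, than at the reactant end of the path. Of every 100 steps computed alike whose labelled atoms bear over 0.10 e less charge, signs aside, at the transition state, acetonitrile in the conductor-like model lowers the barrier in 31, leaves it about the same in 35 and raises it in 34: this step is one of the 34 with the higher barrier; in SMD acetonitrile leaves this step's barrier about the same. This step's gas-phase barrier is better taken from ωB97M-V/def2-TZVP, which on the same geometries gives 37.3 kcal/mol.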